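`C[C:1](=[CH2:5])[CH-:7][N+:9](c1ccc([N+](=O)[O-])cc1)=[CH2:4]`

The structures as drawn carry a methyl group on C1 and a para-nitrophenyl group on N9: `C[C:1](=[CH2:5])[CH-:7][N+:9](c1ccc([N+](=O)[O-])cc1)=[CH2:4]>>C[C:1]1=[CH:7][N:9](c2ccc([N+](=O)[O-])cc2)[CH2:4][CH2:5]1`. The step drawn here, read from left to right, is a 1,5-electrocyclisation of a C-vinyl azomethine ylide. The reactant is an open chain, neutral overall, with formal charges of opposite sign on two adjacent atoms: N9 bears the positive charge, and C7, which carries one hydrogen, bears the negative charge. C7 stands between C1 and N9. The chain has a methylene group at each end: C4 is double-bonded to N9, and C5 is double-bonded to C1. C1 carries no hydrogen; its three neighbours are the methyl carbon, C5 and C7. The product is a neutral five-membered ring of one nitrogen and four carbon atoms. In it, N9 and C7 carry no formal charge. The one new bond is C4-C5, which joins the two methylene ends and closes the ring. Each end of this bond is a carbon with two hydrogens; C4 has N9 as its other neighbour, and C5 has C1, the carbon with the methyl group. The drawing breaks no bond outright. N9-C4 drops to a single bond, C1-C5 drops to a single bond, and C7-C1 rises to a double bond. That ring double bond has N9 and a hydrogen on C7, and the methyl group and C5 on C1. N9 ends with three single bonds to carbon: to C4, to C7 and to the para-nitrophenyl ring. By reaction energy is meant the difference between the reactant and the product, each at its lowest located minimum; the two levels differ in how the energy is computed, not in the structures: the geometries are those of B3LYP-D3(BJ)/def2-SVP; all energies are electronic energies in the gas phase. At M06-2X/def2-TZVP this step's reaction energy is -52.4 kcal/mol; at ωB97M-V/def2-TZVP it is -54.0 kcal/mol; that is a shift of -1.6 kcal/mol. Over 124 counted steps of this class, the median shift is -3.5 kcal/mol, with eight of ten between -4.4 kcal/mol and -2.1 kcal/mol; this step is among those counted and lies over that span. Given a further step of the class, the estimate of the reaction energy at ωB97M-V/def2-TZVP is the value at M06-2X/def2-TZVP less 3.5 kcal/mol; 1.4 kcal/mol is the margin, that span's farthest reach from its median; the margin is on the shift between the two levels alone, not on how accurate either level is. For this step the rule yields -52.4 kcal/mol less 3.5 kcal/mol, that is -55.9 kcal/mol, where ωB97M-V/def2-TZVP gives -54.0 kcal/mol; the difference, 1.9 kcal/mol, is outside the margin.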